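What can be read off the drawings, before any number is asked for? The ethyl member starts from `[CH2:4]=[N+:1]([O-:8])CC`, the allyl member from `C=CC[N+:1](=[CH2:4])[O-:8]`, and both meet `[CH2:2]=[C:5](C)[N+](=O)[O-]`. In that alkene C5 bears a methyl group and the nitro group, and C2 is the methylene end. Two bonds form, C4-C5 and O8-C2, while C4-N1 and C5-C2 each drop to a single bond. Where does the one change sit? It sits on N1, and N1 is joined to C4 and to O8, the two atoms of that partner that gain a new bond. Both chains reach N1 through a saturated carbon, and the allyl chain ends in a double bond.

What should such a change do? The forecaster reasoned that both chains would act as simple alkyl donors at nitrogen. It expected the allyl group to donate a little less because of the double bond nearby. That should leave the allyl nitrone very slightly less nucleophilic toward the alkene, and it should nudge that barrier up by a small amount. The forecaster concluded that the two barriers would come out essentially the same, with the ethyl barrier perhaps marginally lower.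

Barriers are counted from the separated molecules; unless something else is named they are given in electronic energy, in the gas phase, at ωB97M-V/def2-TZVP//B3LYP-D3(BJ)/def2-SVP. Take the order of the two barriers: the blind forecast that the two barriers would come out about the same does not hold: the barrier in electronic energy above the separated molecules at ωB97M-V/def2-TZVP//B3LYP-D3(BJ)/def2-SVP in the gas phase for the allyl member, 4.8 kcal/mol, is lower than that for the ethyl member, 6.0 kcal/mol. The blind forecast of 0.3 kcal/mol for the gap between the two barriers in electronic energy above the separated molecules at ωB97M-V/def2-TZVP//B3LYP-D3(BJ)/def2-SVP in the gas phase came out 0.9 kcal/mol too small. Set side by side, the barrier in electronic energy above the separated molecules at ωB97M-V/def2-TZVP//B3LYP-D3(BJ)/def2-SVP in the gas phase of the allyl member lies 1.2 kcal/mol below that of the ethyl member.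

What must be known next is the shape of the two transition states, both endo with a ring of five reacting atoms. Bond orders are Wiberg bond orders in the IAO basis, at B3LYP-D3(BJ)/def2-SVP. The bonds to ask about are C4-C5, at the carbon joined to N1, and O8-C2, at the oxygen joined to N1. How long is each, and how far has each come? The two members are about the same in the C4-C5 distance, the O8-C2 distance, the share of its change in bond order that C4-C5 has made and the share of its change in bond order that O8-C2 has made, all at the transition state. And where on the path does the saddle point stand? The transition state is central in both members.

Does the step end at the same place? For the products, the reaction energy in electronic energy between the separate, relaxed molecules of the two sides at ωB97M-V/def2-TZVP//B3LYP-D3(BJ)/def2-SVP in the gas phase for the allyl member, -35.5 kcal/mol, is lower than that for the ethyl member, -33.6 kcal/mol. One question remains for a sceptic: how far does the effect hang on the method? The barrier in electronic energy above the separated molecules at B3LYP-D3(BJ)/def2-SVP in the gas phase for the ethyl member, 0.7 kcal/mol, is higher than that for the allyl member, -1.1 kcal/mol.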